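On the board stands what the forecaster saw: `c1(cc(c2c(o1)cc(OCC)cc2O)=O)-c1[cH:7][cH:4][c:9]2c(OCCO2)c1.[C:8](F)(F)F>>[C@@H:4]1([C:8](F)(F)F)[CH:7]C(=CC2=[C:9]1OCCO2)c1cc(=O)c2c(cc(cc2O)OCC)o1`. The forecaster thought of an electrophilic radical meeting a ring of aromatic carbons. The drawing shows an attack of a small carbon radical on a ring carbon of a six-membered aromatic ring.

Let us read the drawing together. The substrate has an ethoxy group and a hydroxyl group on its fused core, and that core carries a benzene ring fused to a six-membered ring with two oxygens. In that benzene ring C4 bears one hydrogen and sits between C7 and C9, and C9 carries one of the oxygens. The trifluoromethyl radical has its unpaired electron on C8. On the right of the arrow C4-C8 forms. C7-C4 and C4-C9 each drop to a single bond, and the drawing puts the unpaired electron on C7.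

Now the forecaster's reasoning, in brief. The forecaster reasoned that a strong carbon-carbon bond would form here. It reasoned that this would make the step strongly exothermic, and that the lost ring delocalisation would be only partly repaid. Such a step should have an early transition state. The two ring oxygens should make the attacked ring electron rich, and that should suit a radical with a low-lying singly occupied orbital. The forecaster expected polar stabilisation of the transition state from this match. Polar attraction at long range should help too. The forecaster judged that the barrier for this ring should lie under that of a plain benzene ring, and that it should remain positive. An early transition state should leave the forming C4-C8 bond long, well beyond its final length. The forecaster concluded with one figure for the barrier and one for that distance.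

We turn to the calculation. Numbers mean gas-phase electronic energy, counted from the separate molecules. OrbMol v2 (a neural network potential) yielded both geometries and energies.

Across the step we have a reaction energy of -22.9 kcal/mol, between the separated, relaxed molecules of both sides. For the addition itself the climb comes out as a 2.7 kcal/mol barrier. The blind guess of 2.5 kcal/mol for the barrier lies 0.2 kcal/mol under the calculated value. The path was traced from one initial conformer.

Now the ring bonds around the attacked carbon, with three pictures side by side. One picture has C7-C4 measuring 1.38 Å at the reactant end and C4-C9 at 1.39 Å in the path's first minimum. The next has C7-C4 at 1.41 Å at the transition state and C4-C9 at 1.41 Å at the saddle. The third has C7-C4 of length 1.50 Å at the product end of the path and C4-C9 at 1.49 Å at the path's product end.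

That leaves the new bond, where we have C4-C8 measuring 1.54 Å at the path's product end. The same pair of atoms stands at C4-C8 at 2.20 Å in the transition state, and the guess of 2.35 Å for C4-C8 is 0.15 Å longer than the calculated value. The potential mimics ωB97M-V in def2-TZVPD. One shift fitted to DFT on related steps raised the energy of the separated reactants by four tenths of a kcal/mol.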